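`C[C:5]1(C)O[CH:6]=[C:3](O)[C:7]1=O`

Look at what the two reactions share before you look at what separates them. In both, the reactant is a five-membered ring holding one oxygen, a carbon C5 with two methyl groups, a carbonyl carbon C7, and a double bond between C3 and C6. In both, C5-C7 breaks and C5-C6 forms. Between reactant and product C3-C6 drops to a single bond, and C7-C3 rises to a double bond. The product is a three-membered ring with a ketene side chain on C6. The four reacting atoms make a ring of four at the saddle point.

What is changed? Only the group on C3. The hydroxy member is `C[C:5]1(C)O[CH:6]=[C:3](O)[C:7]1=O>>C[C:5]1(C)O[C@H:6]1[C:3](O)=[C:7]=O`, and the hydrogen member is `C[C:5]1(C)O[CH:6]=[CH:3][C:7]1=O>>C[C:5]1(C)O[C@@H:6]1[CH:3]=[C:7]=O`. Where does C3 sit? It is the neighbour of both C6 and C7, and it takes part in the two bonds that change order, while C5 is one atom further off.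

You now have three questions. How high is the barrier in each member? What charge sits on each reacting carbon at the saddle point? Where does the product lie in energy?

Before any energy you need the conventions: the level is B3LYP-D3/TZVP in the gas phase and the energies are given in electronic energy, unless something else is named; a barrier is counted from the reactant as the data set optimised it on its own. The energies are the RGD1 data set's own, at B3LYP-D3/TZVP; the set assigned each saddle point to its reaction with a trained classifier and reports no path followed from any of them at a DFT level; bond orders and charges are ours, at B3LYP-D3(BJ)/def2-SVP on the data set's geometries.

Take the barrier, where the calculation gives this result: the barrier in electronic energy at B3LYP-D3/TZVP in the gas phase (above the reactant as the data set optimised it on its own) of the hydroxy member and that of the hydrogen member lie 0.2 kcal/mol apart, which counts as about the same.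

Now turn to the two saddle points, and note that the charges are IAO charges and the bond orders are of Wiberg's kind, in the IAO basis, at B3LYP-D3(BJ)/def2-SVP on the data set's geometries. On their position, the calculation finds that the transition state is late in both members. On the forming and breaking bonds, the two members are about the same in the mean share of their change in bond order that the two forming and breaking bonds have made and the synchronicity, all at the transition state.

Which reacting atoms stand beside the changed group? C6 and C7. For C6 the calculation gives that the charge on C6 at the transition state of the hydrogen member, 0.15 e, is more positive than that at the transition state of the hydroxy member, 0.08 e. For C7 it gives that the charge on C7 at the transition state of the hydroxy member, 0.35 e, is more negative than that at the transition state of the hydrogen member, 0.39 e. And C5, the atom that trades one bond for another? There the charge on C5 at the transition state of the hydroxy member, 0.18 e, is more positive than that at the transition state of the hydrogen member, 0.14 e.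

What about the product side? The calculation finds that the reaction energy in electronic energy at B3LYP-D3/TZVP in the gas phase (between the molecules of the two sides, each as the data set optimised it on its own) for the hydrogen member, 34.5 kcal/mol, is lower than that for the hydroxy member, 44.7 kcal/mol.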